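How far apart do the two reaction energies of this step lie, and what margin do I keep for a further step of the same class?

Start with the structures and the groups on and next to the reacting atoms: `CC(C)C[C:1]#[C:3][CH2:9][O:6][CH:2]=[CH2:4]>>CC(C)C[C:1]([CH2:4][CH:2]=[O:6])=[C:3]=[CH2:9]`. The step drawn here, read from left to right, is a propargyl Claisen-type [3,3]-sigmatropic rearrangement to an allene.

The left side is one open-chain molecule, a propargyl vinyl ether. O6 is its ether oxygen. C9, a methylene carbon, links that oxygen to the alkyne, whose carbons are C3, next to C9, and C1, which carries an isobutyl group. C2 and C4 make up the vinyl group, with C4 as its methylene end. The right side is also one open-chain molecule, an aldehyde that carries an allene, and C9 is now the methylene end of that allene. C4-C1 is the new bond: it joins the methylene end of the vinyl group to the alkyne carbon with the isobutyl group, and C4 becomes a methylene link between C1 and the aldehyde carbon C2. O6-C9 is gone, and O6 is now the aldehyde oxygen. C2-O6 rises to a double bond, and C4-C2 drops to a single bond. C9-C3 rises to a double bond, and C3-C1 drops to a double bond. At the transition state the reacting atoms form a ring of six atoms.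

Both reaction energies are differences between the reactant and the product, each at its lowest located minimum, product side less reactant side; energies, geometries and harmonic frequencies alike come from B3LYP-D3(BJ)/def2-SVP, gas phase; in this class one molecule becomes another. A correction of -0.8 kcal/mol leads from this step's reaction energy of -20.7 kcal/mol in electronic energy to -21.5 kcal/mol with zero-point energy. Zero-point energy is what vibrations hold even at absolute zero; the number of molecules stays the same, so no free motion is traded for vibration: the correction comes from vibrations that have grown stiffer or softer. Leaving the class aside and counting all 14,077 computed steps in which one molecule becomes another, none larger than 26 non-hydrogen atoms, the correction has a median of 0.0 kcal/mol, and four in five lie between -0.9 kcal/mol and +1.8 kcal/mol; so a step of no known class is estimated by its electronic reaction energy unchanged, with 1.8 kcal/mol as the margin. For the 197 steps counted in this class alone the correction has a median of -0.9 kcal/mol and spans -1.2 kcal/mol to -0.3 kcal/mol in four cases of five; this step lies inside that range. For a further step of the class: take 0.9 kcal/mol off its electronic reaction energy to obtain the one with zero-point energy; margin 0.6 kcal/mol, as far as that range reaches from the median; both margins are on the correction between the two kinds of energy, neither on the level's own error. This step by the coarser rule: -20.7 kcal/mol unchanged, against -21.5 kcal/mol from the calculation, a gap of 0.8 kcal/mol, inside that rule's margin of 1.8 kcal/mol. By the class's median, -20.7 kcal/mol less 0.9 kcal/mol, the estimate for this step is -21.6 kcal/mol: a gap of 0.1 kcal/mol to the computed -21.5 kcal/mol, inside the class's margin of 0.6 kcal/mol; on this step the class's rule is the closer of the two.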